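Bonds to make in `Clc1cccc([C:6]([CH:4]=[C:3]=[O:5])=[O:2])c1.CO[C:9]#[CH:8]>>CO[c:9]1[o:2][c:6](-c2cccc(Cl)c2)[cH:4][c:3](=[O:5])[cH:8]1`: O2-C9 and C3-C8.

As drawn, from left to right, this step is a [4+2] cycloaddition of an alpha-oxoketene with an alkyne to a 4H-pyran-4-one.

Start with the alpha-oxoketene, `Clc1cccc([C:6]([CH:4]=[C:3]=[O:5])=[O:2])c1`. Its chain runs O2, C6, C4, C3, O5. O2 is double-bonded to C6, C6 is single-bonded to C4, and C4 is double-bonded to C3. C3 has a second double bond, to O5, and carries no hydrogen. C4 carries one hydrogen. C6 also carries the aryl group, a benzene ring with a chlorine meta to the point of attachment. O2, C6, C4 and C3 make up the four-atom unit, and O2 and C3 are its two ends.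

The partner is the alkyne, `CO[C:9]#[CH:8]`. C9 and C8 share a triple bond. C9 carries the methoxy group through its oxygen, and C8 is the terminal carbon with one hydrogen. These two carbons make up the two-atom unit.

The pairing of ends is fixed by the drawn product: O2 bonds to C9, the alkyne carbon with the methoxy group, and C3 bonds to C8, the alkyne carbon with the hydrogen. Two bonds form and none breaks. Three further bonds change along the way: O2-C6 drops to a single bond, C6-C4 rises to a double bond, and C4-C3 drops to a single bond. C9-C8 drops to a double bond as well, which makes four such changes in the drawing. The aryl group and the methoxy group stay on their carbons throughout.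

What is new in the product is a six-membered ring closed through O2-C9 and C3-C8. O2 is now the ring oxygen, flanked by C9 with the methoxy group and C6 with the aryl group, and C3 is the ring carbonyl carbon holding O5.

Both barriers count from the separated molecules, at B3LYP-D3(BJ)/def2-SVP, with geometries and harmonic frequencies of that level, as ideal gases at 298.15 K and 1 atm each; in this class two molecules meet at the saddle point. Added here are the changes in zero-point energy and thermal enthalpy and the entropy term, which is minus the temperature times the change in entropy. The barrier goes from 2.7 kcal/mol in electronic energy to 15.7 kcal/mol in free energy: by +13.0 kcal/mol. Two molecules become one unit at the saddle point, so free motion turns into vibration: the entropy term alone comes to +12.6 kcal/mol. Over 239 counted reactions of the class: a median of +12.7 kcal/mol, +11.4 kcal/mol to +13.9 kcal/mol for four in five; here it lies inside that range. Adding 12.7 kcal/mol to the electronic barrier of each of these reactions gave the one in free energy to within 1.3 kcal/mol in at least four cases in five: the margin to keep. This reaction's own sum, 15.4 kcal/mol, misses the computed 15.7 kcal/mol by 0.3 kcal/mol: inside the margin.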